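Every bond survives this step, and the indole with its sulfonyl group, the triazole and the fluorinated benzyl group all keep their connections. The molecule, drawn alike at start and end, is `c1ccc2[c:5]([CH2:1][N:3]([CH2:7]c3cn(Cc4cccc(c4F)F)nn3)[C:6](=[O:4])[CH3:2])cn(c2c1)S(=O)(=O)c1ccc(C)cc1`. It is an acetamide whose nitrogen N3 carries the methylene C1, leading to the indole, and the methylene C7, leading to the triazole. The moving part is C6-N3, the bond from the carbonyl carbon to that nitrogen. What happens here is a rotation around the carbon-nitrogen bond of a tertiary amide. C6 keeps O4 and the methyl C2, and N3 keeps its arms. Behind both energies and geometries stands the neural network potential OrbMol v2.

The forecaster saw the turning of this bond as breaking the donation of the nitrogen lone pair into the carbonyl, and took the loss of that resonance as the main cost. It started from a plain dialkyl acetamide in the gas phase and trimmed the figure slightly, reasoning that the methyl C2 crowded whichever arm sat beside it and that the twisted saddle point relieved part of this strain. It judged that the electron-pulling arms weakened donation less than they seemed to, and it allowed for a weak contact between the triazole and the amide at the transition state. The rotamers differed only in which arm lay beside O4 and which beside C2, and the arms were of similar size, so it looked for a small energy difference, with folding and stacking among the aromatic rings as noise. With the start as the reference minimum, it placed the end slightly above it. At the transition state it pictured the nitrogen pyramidalizing and the axis stretching as it lost double-bond character.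

The potential was fitted to ωB97M-V with def2-TZVPD. What does the turn cost? Barriers start from the starting form, in gas-phase electronic energy. The step requires an 18.0 kcal/mol barrier. The path was followed from one initial conformer. For the barrier the guess was 17.0 kcal/mol, 1.0 kcal/mol too low. Counted from the start, the final form is 4.2 kcal/mol lower. The final form faces a return barrier of 22.2 kcal/mol. On end minus start the forecaster gave 0.5 kcal/mol, which is 4.7 kcal/mol too high.

Which atoms exchange sides? C7 and C1 trade places: C7 is on the side of O4 at the outset, C1 at the finish. The torsion angle O4-C6-N3-C7 is about 0° at the outset, 61° at the top and about 165° at the finish. At the top the torsion angle O4-C6-N3-C1 comes to -77°; it is about 175° at the outset and about 5° at the finish. At the top C7 and C1 straddle the carbonyl plane and lean toward O4. C6-N3 is 1.37 Å at the outset, 1.44 Å at the top and 1.37 Å at the finish. The forecast of 1.45 Å for the axis at the transition state ended up 0.01 Å too long. C6-O4 reads 1.20 Å at the top, against 1.22 Å at the outset and 1.22 Å at the finish. At the top C6-C2 reads 1.50 Å; it is 1.51 Å at the outset and 1.51 Å at the finish. The group joined through N3-C1 turns as well: the torsion C6-N3-C1-C5 moves from about 135° through 84° at the top to about 95°. The sum of the three bond angles at N3 reads about 345° at the top, against 360° at the outset and 357° at the finish. Just one of the two paths over the top was calculated.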